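Look at what sits around the four-membered ring in this reaction: `CO[C@H:4]1[C:3](=O)[CH:6]=[C:1]1OC(C)(C)C>>CO/[CH:4]=[C:1](/OC(C)(C)C)[CH:6]=[C:3]=O`. You can read the substituents straight off the drawing. C4 carries a methoxy group and one hydrogen, and it is the stereocentre of the reactant. C1, next to it, carries a tert-butoxy group. C3, on the other side of C4, is the carbonyl carbon. C6 bears one hydrogen and shares the ring's double bond with C1. The step drawn here, read from left to right, is an electrocyclic ring opening of a cyclobutenone to a vinylketene.

Which bond do you cut? C3-C4 breaks, and that opens the ring between the carbonyl carbon and the carbon with the methoxy group. What happens to the bonds that remain from the ring? Go around them, starting from C4. C1-C4 rises to a double bond. C6-C1 drops to a single bond. C3-C6 rises to a double bond. What about the three oxygen atoms? Each stays on its carbon: the carbonyl oxygen on C3, the methoxy oxygen on C4 and the tert-butoxy oxygen on C1. You now have the product, `CO/[CH:4]=[C:1](\[CH:6]=[C:3]=O)OC(C)(C)C`: an open chain of four carbons, with C4, C1, C6 and C3 in that order. What does each end of the chain bear? C4 has its methoxy group and its hydrogen, and it is a stereocentre no more. At the other end, C3 has two double bonds, one to C6 and one to its oxygen, and it bears no hydrogen.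

Gas phase, electronic energies, barriers from the reactant at its lowest located minimum; the geometries come from B3LYP-D3(BJ)/def2-SVP. At B3LYP-D3(BJ)/def2-SVP this step's barrier is 34.5 kcal/mol, at B3LYP-D3(BJ)/def2-TZVP 31.5 kcal/mol: a move by -3.0 kcal/mol. Among the 578 steps of its class computed alike the median move is -1.3 kcal/mol; between -2.1 kcal/mol and -0.7 kcal/mol lie eight of ten: this step lies under the lower end of that span. In eight of ten or more of these steps the class's median, added to the barrier at B3LYP-D3(BJ)/def2-SVP, gave the barrier at B3LYP-D3(BJ)/def2-TZVP to within 0.8 kcal/mol: on a next step of the class computed alike allow for that much. Held against this step: the sum, 33.2 kcal/mol, lies 1.7 kcal/mol from the barrier at B3LYP-D3(BJ)/def2-TZVP, 31.5 kcal/mol: outside the allowance.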